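`N[C:4](N)([NH:2][CH3:6])[CH2:9]O`

What happens to this molecule in this step, bond by bond, and how high is its barrier?

Begin with the drawing, where C4 carries two amino groups, the hydroxymethyl carbon C9 and N2, and N2 in turn carries one hydrogen and the methyl carbon C6: `N[C:4](N)([NH:2][CH3:6])[CH2:9]O>>N[C-:4](N)[NH+:2]=[CH2:6].O[CH3:9]`. A carbon-hydrogen bond forms, a carbon-carbon bond breaks, a carbon-hydrogen bond breaks and a carbon-nitrogen single bond becomes a double bond: this pattern the step shares with the other members of its class, steps that start from one molecule, all from two public data sets, all recomputed at one level. For the class it counts which bonds change and which of them share an atom, nothing else in the molecule; no member has more than 10 non-hydrogen atoms.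

Now put the labels on that description. The reactant is one open-chain molecule, built around C4, which has four single bonds to non-hydrogen atoms: three nitrogens and C9. C9 is a methylene carbon with a hydroxyl group on it. The methyl group on N2 holds H6, one of its three hydrogens. The partner of H6 in the product, C9, stands three bonds from C6 along the chain through N2 and C4. Two bonds break, C6-H6 and C4-C9, and one forms, C9-H6. The molecule splits into two products. C9 with its hydroxyl group now bears the former H6 and stands as methanol, a separate molecule. In the other product, C6 is a methylene end doubly bonded to N2, N2 bears a formal positive charge, and C4 bears a formal negative charge beside its two amino groups. Each product is neutral overall as drawn.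

In this class one molecule passes through the saddle point; its barriers here are measured from the minimum at the reactant end of the path, at B3LYP-D3(BJ)/def2-SVP, gas phase, on that level's own geometries and harmonic frequencies. No vibration is ever at rest; what all of them keep at absolute zero is the zero-point energy, and its change enters the barrier. In electronic energy the barrier is 63.4 kcal/mol, with zero-point energy 57.6 kcal/mol: this step's correction comes to -5.8 kcal/mol. Four in five of 69 counted steps of the class show a correction from -6.5 kcal/mol to -4.4 kcal/mol, median -5.8 kcal/mol; this step's correction lies inside that range. For a further step of the class: its electronic barrier less 5.8 kcal/mol, margin 1.4 kcal/mol: enough in at least four of five counted steps. For this step the median correction gives 57.6 kcal/mol, the computed barrier 57.6 kcal/mol: a gap of 0.0 kcal/mol, inside the margin. On the same geometries the more reliable ωB97M-V/def2-TZVP gives this step an electronic barrier of 73.2 kcal/mol.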